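For later, this one: `N(C[CH:7]=[CH2:1])C(=S)N1[C@H](CC(=N1)c1ccco1)c1occc1.C1CC(CCC1)[C:6]#[N+:5][O-:2]>>[N:5]1[O:2][C@@H:7]([CH2:1][C:6]=1C1CCCCC1)CNC(=S)N1N=C(C[C@@H]1c1occc1)c1ccco1`.

The forecaster's first thought was that both new bonds would form in a single step under one transition state. The forecaster was given the structures, the changing bonds, the method and the questions, but no number. The forecaster judged the alkene to be unactivated. It reasoned that the thiocarbonyl nitrogen one methylene away would have little effect on the pi bond. The forecaster argued that the linear dipole would have to bend at carbon and at nitrogen, and it thought this distortion would be the main cost in the barrier. It took simple nitrile oxide additions to terminal alkenes as the reference in its thinking. The forecaster reasoned that the substrate would be large and polarizable. It expected contact between the partners to bring the barrier below that reference. The forecaster concluded that the barrier should stand somewhat below the small-model value.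

On the two new bonds, the forecaster reasoned that C6 would be the better partner for the terminal carbon C1. It expected O2 to stay further out because it would sit next to the substituted C7. The forecaster concluded that C1-C6 should be further advanced than C7-O2 at the transition state. It then guessed a length for each of the two.

Now to the calculated structures. This is a cycloaddition of a nitrile oxide to a terminal alkene.

Reading the drawing again: in the substrate, C1 is the terminal carbon of the allyl group, and C7 carries the methylene on the thiourea nitrogen. In the cyclohexyl nitrile oxide, C6 bears the ring and is triply bonded to N5, which is bonded to O2. As drawn, C1 and C7 are joined by a double bond in the reactant and a single bond in the product, and C6-N5 goes from a triple bond to a double bond. In the product, C1-C6 and C7-O2 are new bonds, and C1, C6, N5, O2 and C7 stand in one ring.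

A neural network potential named OrbMol v2 produced both energies and geometries. The potential mimics ωB97M-V with def2-TZVPD. Geometries and energies both carry a correction from a small network trained on related steps at the potential's target DFT level. Gas-phase electronic energy is meant, measured from the separated molecules. Bond orders (Wiberg) and charges were taken from GFN2-xTB.

The carbon-carbon contact comes up for inspection here. The optimised saddle point has a C1-C6 length of 2.14 Å. The forecast of 2.25 Å for C1-C6 turned out 0.11 Å too long.

The carbon-oxygen contact is next, and the same structure shows C7-O2 at 2.37 Å at the transition state. The forecast of 2.42 Å for C7-O2 ended up 0.05 Å too long.

For comparison, the product has C1-C6 of length 1.50 Å at the product end and C7-O2 measuring 1.45 Å at the end of the path.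

Back at the transition state, the two new bonds carry a C1-C6 bond order of 0.27 at the saddle and a C7-O2 bond order of 0.17. Among the bonds present in the reactants, the same structure has a C1-C7 bond order of 1.70, a C6-N5 bond order of 2.11 and an N5-O2 bond order of 1.32.

Now the charge on each partner. The substrate has given up electron density at the transition state, and the cyclohexyl nitrile oxide has taken up electron density at the transition state.

Energies come last. For the step as a whole, the calculation finds a reaction energy of -60.3 kcal/mol between the separated, relaxed molecules of both sides. The step itself has a barrier of 2.2 kcal/mol. The blind forecast of 9.5 kcal/mol for the barrier turned out 7.3 kcal/mol too high. One starting conformer stands behind the barrier. A hydrogen bond that is not drawn joins a hydrogen on nitrogen of the substrate to O2 at the start and at the transition state.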